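Look at the drawing with me: `C[N:1]1[C:3](=[O:6])[C:4](=O)[CH:8]=[C:2]1c1ccc(C(=O)C(F)(F)F)cc1>>C/[N:1]=[C:2](\c1ccc(C(=O)C(F)(F)F)cc1)[CH:8]=[C:4]=O.[C-:3]#[O+:6]`. On the left, a methyl group sits on N1. Next to N1 stands C2, which carries a benzene ring with a trifluoroacetyl group in the para position. C8 bears one hydrogen, C4 bears a carbonyl oxygen, and C3 is a carbonyl carbon with O6 on it. As drawn, from left to right, this step is a loss of carbon monoxide from a pyrrole-2,3-dione to an imidoylketene.

What is the molecule on the left? It is a five-membered ring with one nitrogen, two adjacent carbonyl groups and one carbon-carbon double bond. What stands on the right? Two molecules. One is carbon monoxide, made up of C3 and O6, drawn with a negative formal charge on the carbon and a positive one on the oxygen. The other is an open chain: N1 has the methyl carbon and C2 as its two neighbours, and C8 links C2 to C4, the central carbon of the ketene unit.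

Which bonds are gone? Two: N1-C3 and C3-C4, the two ring bonds that held C3. And which are new? Between atoms that are apart on the left, none forms. The remaining changes are changes of order. N1-C2 rises to a double bond. C8-C2 drops to a single bond. C4-C8 rises to a double bond. C3-O6 rises to a triple bond.

One set of geometries, optimised at B3LYP-D3(BJ)/def2-SVP, serves both levels; each reaction energy is taken between the separate, relaxed molecules of the two sides; the energies are electronic, in the gas phase. At B3LYP-D3(BJ)/def2-SVP this step's reaction energy is 40.7 kcal/mol; at B3LYP-D3(BJ)/def2-TZVP it is 31.2 kcal/mol: the reaction energy shifts by -9.5 kcal/mol. Within the class, over 226 counted steps, shifts run from -9.6 kcal/mol to -8.5 kcal/mol in eight cases of ten, with a median of -9.1 kcal/mol; among those counted, this step lies inside that span. Given a further step of the class, its reaction energy at B3LYP-D3(BJ)/def2-SVP less 9.1 kcal/mol stands for the one at B3LYP-D3(BJ)/def2-TZVP, give or take 0.6 kcal/mol, that span's farthest reach from its median; it is the shift's spread that the margin measures: how near either level comes to the true value is another matter. On this step: 40.7 kcal/mol less 9.1 kcal/mol gives 31.6 kcal/mol, against 31.2 kcal/mol at B3LYP-D3(BJ)/def2-TZVP, a gap of 0.4 kcal/mol, inside the margin.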